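`O[CH2:4][N+:9]([O-:6])=[CH2:3]`

Let us start with the bonds. C4-C3 forms and C4-N9 breaks; those are the two events you have to keep your eye on. Here is the reactant with its labels, `O[CH2:4][N+:9]([O-:6])=[CH2:3]`, and here is the product, `O[CH2:4][CH2:3][N:9]=[O:6]`.

Read the reactant as drawn. N9 carries a positive formal charge and holds three partners: the methylene carbon C3 by a double bond, the oxygen O6, which carries the negative formal charge, and the carbon C4, which bears the hydroxyl group. Now read the product. C4 is bonded to C3, C3 is bonded to N9, and N9 is doubly bonded to O6. What has happened to the hydroxymethyl group? It has left nitrogen and arrived on the neighbouring carbon. In the drawings C3-N9 drops to a single bond and N9-O6 rises to a double bond, and both formal charges are gone.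

Which atoms make up the ring at the saddle point? C4, C3 and N9, three atoms, with O6 outside it.

That leaves you with questions. Where on the path does the transition state lie? How high is it? And how do the two bonds to C4 stand relative to each other there?

Two conventions, then we walk. On the bonds, by bond order is meant the Wiberg bond order in the IAO basis, by charge the IAO charge. On the energies, what follows is electronic energy at B3LYP-D3(BJ)/def2-SVP in the gas phase wherever nothing else is named, with each barrier counted from the minimum at the reactant end of the path.

Begin at the reactant end and look at the two distances from C4, one to nitrogen and one to the methylene carbon: 3% into the stretch of the path in which the bonds change, the electronic energy at B3LYP-D3(BJ)/def2-SVP in the gas phase stands at 12.9 kcal/mol above the minimum at the reactant end of the path; C4-C3 is 2.44 Å long (bond order 0.01), C4-N9 is 1.67 Å long (0.77).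

Next, look for the top. Where is it? In the calculation, the transition state comes at 50% of the stretch of the path in which the bonds change, and judged by how far the bond changes have come, the transition state is central. What does the three-membered ring look like at that place? Watch both bonds to C4 again: 50% into the stretch of the path in which the bonds change, the electronic energy at B3LYP-D3(BJ)/def2-SVP in the gas phase stands at 55.8 kcal/mol above the minimum at the reactant end of the path; C4-C3 is 2.28 Å long (bond order 0.32), C4-N9 is 2.08 Å long (0.30).

How high is that? The computed path has a barrier of 55.8 kcal/mol in electronic energy above the minimum at the reactant end of the path at B3LYP-D3(BJ)/def2-SVP in the gas phase. Single-point energies on the same geometries yield a barrier of 57.2 kcal/mol in electronic energy above the minimum at the reactant end of the path at ωB97M-V/def2-TZVP//B3LYP-D3(BJ)/def2-SVP in the gas phase.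

Now the two bonds against each other. For the saddle point the bond orders say that at the transition state, C4-N9 is further along than C4-C3. You can also ask where each one passes the midpoint of its own change: C4-N9 reaches half of its change at 41% of the stretch of the path in which the bonds change, and C4-C3 reaches half of its change at 59% of that stretch. Does the path show any pause between them? As computed, along the path the bonds change in one stage.

Finally, go to the product end and check what is left of the old link from C4 to nitrogen and what the link from C4 to the methylene carbon has become: 99% into the stretch of the path in which the bonds change, the electronic energy at B3LYP-D3(BJ)/def2-SVP in the gas phase stands at 13.1 kcal/mol above the minimum at the reactant end of the path; C4-C3 is 1.63 Å long (bond order 0.90), C4-N9 is 2.28 Å long (0.03).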